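`CC(C)(C)[C:8]#[CH:1].Br[B:5](Br)[Br:2]`

A tert-butyl group sits on C8 of the alkyne `CC(C)(C)[C:8]#[CH:1]`, and the other alkyne carbon, C1, bears one hydrogen atom. In boron tribromide, `Br[B:5](Br)[Br:2]`, the boron atom B5 carries three bromine atoms, one of them labelled Br2. The reaction as drawn is `CC(C)(C)[C:8]#[CH:1].Br[B:5](Br)[Br:2]>>CC(C)(C)/[C:8](=[CH:1]/[Br:2])[B:5](Br)Br`. The step drawn here, read from left to right, is a haloboration of an alkyne, boron and the halogen adding to one side over four centres. Two bonds form, C8-B5 and C1-Br2, and one breaks, B5-Br2. The new carbon-boron bond therefore lies at the alkyne carbon bearing the tert-butyl group, and the new carbon-bromine bond lies at the alkyne carbon bearing hydrogen. The triple bond C8-C1 of the alkyne stands as a double bond in the product `CC(C)(C)/[C:8](=[CH:1]/[Br:2])[B:5](Br)Br`. In that product, C8 bears the tert-butyl group and B5, C1 bears hydrogen and Br2, and the three neighbours of B5 are C8 and two bromine atoms. The drawn double-bond geometry places Br2 cis to B5 and trans to the tert-butyl group. On geometries from B3LYP-D3(BJ)/def2-SVP throughout: electronic energies in the gas phase, with barriers from the separated molecules. 10.2 kcal/mol at B3LYP-D3(BJ)/def2-SVP, 12.8 kcal/mol at ωB97M-V/def2-TZVP: this step's barrier moves by +2.6 kcal/mol between the two. Eight of ten of the 53 steps of its class computed alike show a move between +2.6 kcal/mol and +4.9 kcal/mol, with a median of +4.2 kcal/mol: this step lies at the lower edge of that span. For a next step of this class computed alike: add the class's median to the barrier at B3LYP-D3(BJ)/def2-SVP and allow for 1.6 kcal/mol: in eight of ten or more of these steps the sum lay that near the barrier at ωB97M-V/def2-TZVP. This step's own barriers, 10.2 kcal/mol at B3LYP-D3(BJ)/def2-SVP and 12.8 kcal/mol at ωB97M-V/def2-TZVP, differ by 2.6 kcal/mol; the class's median added gives a sum of 14.4 kcal/mol, 1.6 kcal/mol away: within the allowance. The 53 steps counted include this step.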